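A: Start with the left side of `C/[C:4]([N:1]=[N+:2]=[N-:7])=[N:9]\c1cccc(Cl)c1>>C[c:4]1[n:1][n:2][n:7][n:9]1-c1cccc(Cl)c1`. C4 carries a methyl group and two nitrogens: N1, the inner end of the azide chain N1, N2, N7, and N9, joined to C4 by a double bond as drawn. N9 in turn carries a phenyl ring with a chlorine on it.

B: And the right side?

A: The right side is a five-membered ring of four nitrogens and one carbon. The methyl group stays on the ring carbon, and the chlorinated phenyl ring stays on a ring nitrogen. The one bond that forms is N9-N7, between the terminal nitrogen of the azide chain and the nitrogen that bears the phenyl ring.

A: The step drawn here, read from left to right, is an azide-tetrazole ring closure.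

B: Then the open questions. How high is the saddle point of this closure? From which minimum is the count taken? How far does the number move with the level of theory, and with a continuum medium around the molecule?

A: For the count, what follows is electronic energy at ωB97M-V/def2-TZVP on geometries from B3LYP-D3(BJ)/def2-SVP in the gas phase wherever nothing else is named, with each barrier counted from the reactant at its lowest located minimum. The closure faces a barrier of 15.2 kcal/mol in electronic energy above the reactant at its lowest located minimum at ωB97M-V/def2-TZVP//B3LYP-D3(BJ)/def2-SVP in the gas phase.

B: The left side is one molecule. And a second start for the count?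

A: The calculation has a barrier of 15.2 kcal/mol in electronic energy above the minimum at the reactant end of the path at ωB97M-V/def2-TZVP//B3LYP-D3(BJ)/def2-SVP in the gas phase.

B: Keep the geometries and change the level: what comes out?

A: The barrier in electronic energy above the reactant at its lowest located minimum in the gas phase, always with the saddle point and the minima on both sides as optimised at B3LYP-D3(BJ)/def2-SVP, comes to 14.5 kcal/mol at B3LYP-D3(BJ)/def2-SVP, 18.1 kcal/mol at M06-2X/def2-TZVP, 15.6 kcal/mol at ωB97X-D/6-311+G(d,p), 16.6 kcal/mol at ωB97X-D/def2-TZVP and 15.2 kcal/mol at ωB97M-V/def2-TZVP.

B: And each of the others, set against the level of the geometry itself?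

A: Set against B3LYP-D3(BJ)/def2-SVP, M06-2X/def2-TZVP//B3LYP-D3(BJ)/def2-SVP raises the barrier, counted from the reactant at its lowest located minimum, by 3.7 kcal/mol, both in electronic energy in the gas phase.

B: The other two?

A: Set against B3LYP-D3(BJ)/def2-SVP, ωB97X-D/def2-TZVP//B3LYP-D3(BJ)/def2-SVP raises the barrier, counted from the reactant at its lowest located minimum, by 2.1 kcal/mol, both in electronic energy in the gas phase. Beside it, set against B3LYP-D3(BJ)/def2-SVP, ωB97X-D/6-311+G(d,p)//B3LYP-D3(BJ)/def2-SVP raises the barrier, counted from the reactant at its lowest located minimum, by 1.1 kcal/mol, both in electronic energy in the gas phase.

B: Now put a continuum around the molecule. What happens to the count?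

A: For the first medium, going from the gas phase to a conductor-like polarizable continuum model of acetonitrile at B3LYP-D3(BJ)/def2-SVP, in electronic energy, moves the barrier, counted from the reactant at its lowest located minimum, by 0.5 kcal/mol, which counts as about the same. With the other model, going from the gas phase to the SMD (solvation model based on density) continuum model of acetonitrile at B3LYP-D3(BJ)/def2-SVP, in electronic energy, lowers the barrier, counted from the reactant at its lowest located minimum, by 1.2 kcal/mol.

B: And the second medium?

A: Going from the gas phase to a conductor-like polarizable continuum model of toluene at B3LYP-D3(BJ)/def2-SVP, in electronic energy, moves the barrier, counted from the reactant at its lowest located minimum, by 0.3 kcal/mol, which counts as about the same. With the other model, going from the gas phase to the SMD (solvation model based on density) continuum model of toluene at B3LYP-D3(BJ)/def2-SVP, in electronic energy, moves the barrier, counted from the reactant at its lowest located minimum, by 0.9 kcal/mol, which counts as about the same.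

B: Where does the step lead, once the ring has closed?

A: The step has a -17.1 kcal/mol reaction energy in electronic energy between the minima at the two ends of the path at ωB97M-V/def2-TZVP//B3LYP-D3(BJ)/def2-SVP in the gas phase. The closure shows a -10.9 kcal/mol reaction energy in electronic energy between the minima at the two ends of the path at B3LYP-D3(BJ)/def2-SVP in the gas phase.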